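In `C[Si](C)(C)[C:7]1=[CH:1][CH2:5]C[CH2:6]1>>C[Si](C)(C)[C:7]1=[CH:6]C[CH:5]=[CH:1]1.[H][H]` the bonds H5-C5 and C6-H6 break and the bond H5-H6 forms. The step drawn here, read from left to right, is a loss of dihydrogen from a five-membered ring (a 1,4-elimination across the ring).

What else has to change in the ring? The ring has five atoms as drawn, and C7 carries the trimethylsilyl group. C1-C7 drops to a single bond, while C5-C1 rises to a double bond and C7-C6 rises to a double bond. The methylene carbon between C5 and C6 keeps both its hydrogens and takes no part in the bond changes. The product side holds the ring with two double bonds, `C[Si](C)(C)C1=CCC=C1`, and dihydrogen, `[H][H]`.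

How high does the saddle point of this step lie? Its geometry and those of the minima on both sides were optimised at B3LYP-D3(BJ)/def2-SVP in gas phase. Every other level here is a single point on those geometries. Energies are given in electronic energy at B3LYP-D3(BJ)/def2-SVP in the gas phase, unless something else is named, and a barrier is counted from the reactant at its lowest located minimum. In the calculation this step has a barrier in electronic energy above the reactant at its lowest located minimum at B3LYP-D3(BJ)/def2-SVP in the gas phase that comes to 60.5 kcal/mol.

What do the other levels make of that saddle point? Taken in turn, the first single point shows a barrier in electronic energy above the reactant at its lowest located minimum at B3LYP/6-31G(d)//B3LYP-D3(BJ)/def2-SVP in the gas phase that comes to 65.6 kcal/mol. The second shares its basis set with the first and shows a barrier in electronic energy above the reactant at its lowest located minimum at B3LYP-D3(BJ)/6-31G(d)//B3LYP-D3(BJ)/def2-SVP in the gas phase that comes to 63.4 kcal/mol. The third, with a different functional and basis set, carries a barrier in electronic energy above the reactant at its lowest located minimum at PBE0-D3(BJ)/def2-TZVP//B3LYP-D3(BJ)/def2-SVP in the gas phase that comes to 60.7 kcal/mol. The fourth shares its basis set with the geometry's own level and carries a barrier in electronic energy above the reactant at its lowest located minimum at ωB97X-D/def2-SVP//B3LYP-D3(BJ)/def2-SVP in the gas phase that comes to 66.1 kcal/mol.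

What lies between the two sides of the step? At the geometry's own level the answer is a 32.6 kcal/mol reaction energy in electronic energy between the separate, relaxed molecules of the two sides at B3LYP-D3(BJ)/def2-SVP in the gas phase. The first two single points bring a 31.9 kcal/mol reaction energy in electronic energy between the separate, relaxed molecules of the two sides at B3LYP/6-31G(d)//B3LYP-D3(BJ)/def2-SVP in the gas phase and a 33.4 kcal/mol reaction energy in electronic energy between the separate, relaxed molecules of the two sides at B3LYP-D3(BJ)/6-31G(d)//B3LYP-D3(BJ)/def2-SVP in the gas phase. The other two bring a 34.4 kcal/mol reaction energy in electronic energy between the separate, relaxed molecules of the two sides at PBE0-D3(BJ)/def2-TZVP//B3LYP-D3(BJ)/def2-SVP in the gas phase and a 36.3 kcal/mol reaction energy in electronic energy between the separate, relaxed molecules of the two sides at ωB97X-D/def2-SVP//B3LYP-D3(BJ)/def2-SVP in the gas phase.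

How far does each single point stand from the barrier at the geometry's own level? For the first, set against B3LYP-D3(BJ)/def2-SVP, B3LYP/6-31G(d)//B3LYP-D3(BJ)/def2-SVP raises the barrier, counted from the reactant at its lowest located minimum, by 5.1 kcal/mol, both in electronic energy in the gas phase. For the second, set against B3LYP-D3(BJ)/def2-SVP, B3LYP-D3(BJ)/6-31G(d)//B3LYP-D3(BJ)/def2-SVP raises the barrier, counted from the reactant at its lowest located minimum, by 2.9 kcal/mol, both in electronic energy in the gas phase. For the third, set against B3LYP-D3(BJ)/def2-SVP, PBE0-D3(BJ)/def2-TZVP//B3LYP-D3(BJ)/def2-SVP moves the barrier, counted from the reactant at its lowest located minimum, by 0.2 kcal/mol, which counts as about the same, both in electronic energy in the gas phase. For the fourth, set against B3LYP-D3(BJ)/def2-SVP, ωB97X-D/def2-SVP//B3LYP-D3(BJ)/def2-SVP raises the barrier, counted from the reactant at its lowest located minimum, by 5.7 kcal/mol, both in electronic energy in the gas phase.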